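Start with what you can read off the drawing. Here is the step: `C/[N:5]=[CH:3]/[O:7][c:9]1ccc(-c2ccc(F)cc2)cn1>>C[N:5]([CH:3]=[O:7])[c:9]1ccc(-c2ccc(F)cc2)cn1`. On the left, N5 carries a methyl group and stands double-bonded to C3, and C3 carries one hydrogen and O7. O7 links C3 to C9, a carbon of a six-membered ring that holds one nitrogen atom. C9 sits right next to that ring nitrogen, and the ring bears a fluorophenyl group elsewhere. On the right, N5 is bonded to the methyl group, to C3 and to C9, and C3 and O7 make up a formyl group. What has to change? C9-N5 forms and C9-O7 breaks. In the same step, O7-C3 rises to a double bond and C3-N5 drops to a single bond.

The step drawn here, read from left to right, is a Chapman rearrangement.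

How high is the barrier to this step? And how far does that figure move when you change the kind of energy, the level or the medium?

Fix the convention now: unless something else is named, barriers are counted from the reactant at its lowest located minimum and given in electronic energy, in the gas phase, at ωB97M-V/def2-TZVP//B3LYP-D3(BJ)/def2-SVP. The calculation finds a 39.6 kcal/mol barrier in electronic energy above the reactant at its lowest located minimum at ωB97M-V/def2-TZVP//B3LYP-D3(BJ)/def2-SVP in the gas phase.

Take the zero-point energy next, and you get a 38.0 kcal/mol barrier in electronic energy with zero-point energy above the reactant at its lowest located minimum at ωB97M-V/def2-TZVP//B3LYP-D3(BJ)/def2-SVP in the gas phase. The enthalpy of activation is the enthalpy of the transition state minus that of the reactant. For this step you read a 37.9 kcal/mol barrier in enthalpy above the reactant at its lowest located minimum at ωB97M-V/def2-TZVP//B3LYP-D3(BJ)/def2-SVP in the gas phase. And free energy? The step comes to a 38.3 kcal/mol barrier in free energy (harmonic, 1 atm) above the reactant at its lowest located minimum at ωB97M-V/def2-TZVP//B3LYP-D3(BJ)/def2-SVP in the gas phase. Treat the low modes differently and you have a 38.1 kcal/mol barrier in free energy (low modes after Grimme, 1 atm) above the reactant at its lowest located minimum at ωB97M-V/def2-TZVP//B3LYP-D3(BJ)/def2-SVP in the gas phase. Now change the standard state: the harmonic treatment gives a 38.3 kcal/mol barrier in free energy (harmonic, 1 M) above the reactant at its lowest located minimum at ωB97M-V/def2-TZVP//B3LYP-D3(BJ)/def2-SVP in the gas phase. With the low modes treated as before, the step shows a 38.1 kcal/mol barrier in free energy (low modes after Grimme, 1 M) above the reactant at its lowest located minimum at ωB97M-V/def2-TZVP//B3LYP-D3(BJ)/def2-SVP in the gas phase.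

What if you keep the geometries and change the level? The barrier in electronic energy above the reactant at its lowest located minimum in the gas phase, always with the saddle point and the minima on both sides as optimised at B3LYP-D3(BJ)/def2-SVP, comes to 39.8 kcal/mol at B3LYP-D3(BJ)/def2-SVP, 40.1 kcal/mol at B3LYP-D3(BJ)/6-31G(d), 39.1 kcal/mol at B3LYP-D3(BJ)/def2-TZVP, 42.6 kcal/mol at M06-2X/def2-TZVP and 39.6 kcal/mol at ωB97M-V/def2-TZVP.

Now compare each with the geometry's own level. Keep the functional and swap the basis set, and in electronic energy in the gas phase, the change from B3LYP-D3(BJ)/def2-SVP to B3LYP-D3(BJ)/6-31G(d)//B3LYP-D3(BJ)/def2-SVP moves the barrier, counted from the reactant at its lowest located minimum, by 0.3 kcal/mol: the two values count as about the same. Swap it once again: in electronic energy in the gas phase, the change from B3LYP-D3(BJ)/def2-SVP to B3LYP-D3(BJ)/def2-TZVP//B3LYP-D3(BJ)/def2-SVP moves the barrier, counted from the reactant at its lowest located minimum, by 0.7 kcal/mol: the two values count as about the same. Change the functional as well, and in electronic energy in the gas phase, the change from B3LYP-D3(BJ)/def2-SVP to M06-2X/def2-TZVP//B3LYP-D3(BJ)/def2-SVP raises the barrier, counted from the reactant at its lowest located minimum, by 2.8 kcal/mol.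

Last comes the medium, with two solvents and two models of each. What does the first solvent do? The barrier, counted from the reactant at its lowest located minimum, falls by 1.3 kcal/mol on the way from the gas phase into a conductor-like polarizable continuum model of toluene, at B3LYP-D3(BJ)/def2-SVP, in electronic energy. In the second model of that solvent, the barrier, counted from the reactant at its lowest located minimum, falls by 1.8 kcal/mol on the way from the gas phase into the SMD (solvation model based on density) continuum model of toluene, at B3LYP-D3(BJ)/def2-SVP, in electronic energy. Over to the other solvent: the barrier, counted from the reactant at its lowest located minimum, falls by 2.4 kcal/mol on the way from the gas phase into a conductor-like polarizable continuum model of acetonitrile, at B3LYP-D3(BJ)/def2-SVP, in electronic energy. In its second model, the barrier, counted from the reactant at its lowest located minimum, falls by 3.0 kcal/mol on the way from the gas phase into the SMD (solvation model based on density) continuum model of acetonitrile, at B3LYP-D3(BJ)/def2-SVP, in electronic energy.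

Where does the step lead? The step has a -21.0 kcal/mol reaction energy in electronic energy between the minima at the two ends of the path at ωB97M-V/def2-TZVP//B3LYP-D3(BJ)/def2-SVP in the gas phase. The step shows a -25.1 kcal/mol reaction energy in electronic energy between the minima at the two ends of the path at B3LYP-D3(BJ)/def2-SVP in the gas phase.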